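Next to the metal sit a phosphorus atom, a hydroxyl oxygen and an aryl carbon, and the boronate stands one atom further out. The step to be discussed is this one: `[Pd+:2](<-[P:4](C(C)(C)C)(C(C)(C)C)C)(<-[OH:5][B-:6]1([c:3]2ccc(F)cc2)OCCO1)[c:1]1c(NNc2nc(-c3ccccc3)cs2)sc2ccccc12>>[Pd:2](<-[P:4](C(C)(C)C)(C)C(C)(C)C)(<-[OH:5][B:6]1OCCO1)([c:3]1ccc(cc1)F)[c:1]1c2ccccc2sc1NNc1nc(-c2ccccc2)cs1`. Pd2 carries di-tert-butylmethylphosphine through P4. The aryl carbon C1 belongs to a benzothiophene, and the ring carbon beside it, itself bonded to sulfur, carries a chain of two linked nitrogens that ends in a phenyl-substituted thiazole. O5 keeps its hydrogen and is bonded to B6, which also holds a dioxaborolane ring and, through C3, a para-fluorophenyl group. The drawing places a positive charge on Pd2 and a negative charge on B6, and the end structure carries neither. The para-fluorophenyl group is the one that moves, while the benzothiophene stays on the metal throughout. What happens here is a transmetalation from boron to palladium. The bond Pd2-C3 is completed, and C3-B6 is lost. Energies and structures were computed with a neural network potential named OrbMol v2.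

The drawing leaves several questions open. Where does C3 stand before the transfer begins? The drawing leaves it out, but C3 bridges B6 and Pd2 from the start. How far has the transfer gone at the top? At the top Pd2-C3 is 2.15 Å; it is 2.34 Å at the outset and 2.04 Å at the finish. C3-B6 moves from 1.64 Å at the outset to 1.94 Å at the top. What happens to the link that holds boron to the metal? B6-O5 goes from 1.56 Å at the outset to 1.47 Å at the top and to 1.39 Å at the finish. At the outset Pd2-O5 is 2.14 Å, at the top 2.18 Å. How do the groups arrange themselves around Pd2? At the top the four atoms on Pd2 pair off, C3 across from P4 and O5 across from C1. At the top the angle P4-Pd2-C3 is 176°, at the finish 172°. The angle C3-Pd2-O5 moves from 69° at the outset to 77° at the top and to 87° at the finish. What becomes of the phosphine? At the top Pd2-P4 reads 2.33 Å; it is 2.28 Å at the outset and 2.40 Å at the finish.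

At the finish, Pd2 holds both aryl carbons, C1 and C3, along with P4 and O5, and B6 bears O5 and the ring oxygens. The potential imitates ωB97M-V with def2-TZVPD. What does the step cost, and what does it release? Numbers mean gas-phase electronic energy, measured from the first minimum. The step passes over a barrier of 7.4 kcal/mol. The barrier rests on a single initial conformer. The second minimum sits 5.0 kcal/mol below the first, leaving 12.4 kcal/mol for the reverse step. No further arrangement of the groups round palladium was computed.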